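When this ring opens, how far apart do the barriers to the Z-alkene and the E-alkene stand?

I start with the structure. `COC1=CC(=O)[C@H]1OC(C)(C)C` is a four-membered ring. It carries a ketone, a methoxy group on the ring double bond, and a tert-butoxy group on the saturated ring carbon.

Now I put labels on it: `CO[C:4]1=[CH:1][C:6](=O)[C@H:3]1OC(C)(C)C`. I walk round the ring. C4 holds the methoxy group and is double-bonded to C1. C1 holds one hydrogen and is joined to the carbonyl carbon C6. C6 is joined to C3. C3 holds the tert-butoxy group and one hydrogen, and it closes the ring back to C4.

Where does the ring open? The products tell me. One path is `CO[C:4]1=[CH:1][C:6](=O)[C@H:3]1OC(C)(C)C>>CO/[C:4]([CH:1]=[C:6]=O)=[CH:3]\OC(C)(C)C`. The other is `CO[C:4]1=[CH:1][C:6](=O)[C@@H:3]1OC(C)(C)C>>CO/[C:4]([CH:1]=[C:6]=O)=[CH:3]/OC(C)(C)C`. The reactants drawn for the two paths are mirror images, but either enantiomer can take either path. I read the changes off both, one bond at a time. C6-C1 rises to a double bond, and C6 ends up as the middle carbon of a ketene. C6-C3 breaks. C4-C3 rises to a double bond. C1-C4 drops to a single bond. So one bond breaks, and three others change their order. The list is the same on both paths.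

The bonds therefore give me no fork. The fork lies in the name of the new alkene. In the Z-alkene, the methoxy and tert-butoxy groups stand on one side of the new double bond. In the E-alkene, they stand on opposite sides.

I commit to four questions. How high is each barrier? Which path does the calculation favour? How far along is each transition state? How do the two reaction energies compare?

Energies come next, and I fix my terms: unless something else is named, an energy here is an electronic energy at ωB97M-V/def2-TZVP on geometries from B3LYP-D3(BJ)/def2-SVP in the gas phase, and a barrier is counted from the reactant at its lowest located minimum. Now the two barriers. From the Z-alkene path to the E-alkene path the barrier in electronic energy above the reactant at its lowest located minimum at ωB97M-V/def2-TZVP//B3LYP-D3(BJ)/def2-SVP in the gas phase goes up by 10.2 kcal/mol, from 23.8 kcal/mol to 34.0 kcal/mol. That gap is the number I was after.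

With both barriers in front of me, I can give the verdict: the Z-alkene path is favoured over the E-alkene path, of the paths computed.

Now I look inside the two transition states. Bond orders enter here, and I pin down what they are: bond orders are Wiberg bond orders in the IAO basis, at B3LYP-D3(BJ)/def2-SVP. I take the position on the path next. The transition state is late in both paths. Then I go to the one bond that breaks, and I set the paths side by side there: the two paths are about the same in the C6-C3 distance and the share of its change in bond order that C6-C3 has made, all at the transition state.

I turn to the products. Both have the same atoms, joined in the same order. They differ in the arrangement about the new double bond alone. How do the two sides compare in energy? The reaction energy in electronic energy between the separate, relaxed molecules of the two sides at ωB97M-V/def2-TZVP//B3LYP-D3(BJ)/def2-SVP in the gas phase on the E-alkene path, 2.1 kcal/mol, is lower than that on the Z-alkene path, 5.7 kcal/mol.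

One check remains. The barriers can also be read at the level of the geometries, and I read them there. The barrier in electronic energy above the reactant at its lowest located minimum at B3LYP-D3(BJ)/def2-SVP in the gas phase on the E-alkene path, 31.4 kcal/mol, is higher than that on the Z-alkene path, 20.9 kcal/mol.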